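What sits on and next to the reacting atoms in `c1cc(C2CC2)c[n:7]c1.C[C:5](=[O:1])[O:3][OH:6]>>c1cc(C2CC2)c[n+:7]([O-:6])c1.C[C:5]([OH:1])=[O:3]`? N7 is a ring nitrogen with no substituent of its own, and one ring carbon separates it from the carbon that bears the cyclopropyl group. On the other partner, O6 carries H6 and is joined to O3. O3 is bound to C5, which also bears a methyl group and the double-bonded O1. Reading across the arrow, N7-O6 and H6-O1 must form, while O6-H6 and O6-O3 must break. O3-C5 rises to a double bond and C5-O1 drops to a single bond. As drawn, from left to right, this step is an oxidation of a pyridine at nitrogen to its N-oxide by a peracid.

How high should the climb be? The forecaster pictured N7 attacking O6 while H6 passed to O1 in one concerted move. It reasoned that the cyclopropyl group would raise the nucleophilicity of N7 slightly and lower the barrier a little. It expected a barrier typical of peracid oxidation of an aromatic amine. The forecaster argued that a weak oxygen-oxygen bond would give way to a strong nitrogen-oxygen bond and a stable carboxylic acid. The forecaster concluded that the step would be strongly exothermic.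

Any number needs its convention stated: here the level is ωB97M-V/def2-TZVP//B3LYP-D3(BJ)/def2-SVP in the gas phase, energies are told in electronic energy and a barrier is measured from the separated molecules, save where something else is named. How high, then, is the saddle point? The calculation gives a barrier of 22.1 kcal/mol above the separated molecules, in electronic energy at ωB97M-V/def2-TZVP//B3LYP-D3(BJ)/def2-SVP in the gas phase. The blind forecast of 14.0 kcal/mol for the barrier in electronic energy above the separated molecules at ωB97M-V/def2-TZVP//B3LYP-D3(BJ)/def2-SVP in the gas phase lies 8.1 kcal/mol under the calculated value.

Is that the only honest count? The two partners also form a complex, and the same saddle point then carries a barrier of 31.6 kcal/mol above the complex of the two partners, in electronic energy at ωB97M-V/def2-TZVP//B3LYP-D3(BJ)/def2-SVP in the gas phase. How far apart do the two zeros lie at the level of the geometry? Counted from the complex of the two partners the barrier in electronic energy at B3LYP-D3(BJ)/def2-SVP in the gas phase is 15.2 kcal/mol higher than counted from the separated molecules. One caution: in a basis of this size each partner borrows the other's basis functions once the two are close, which lowers the complex and the transition state by a few kcal/mol against the separated molecules (basis-set superposition).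

Does the method matter once the structures are held fixed? Keeping the structures of the saddle point and of the minima on both sides as B3LYP-D3(BJ)/def2-SVP gave them, the barrier in electronic energy above the separated molecules in the gas phase is 11.5 kcal/mol at B3LYP-D3(BJ)/def2-SVP, 11.2 kcal/mol at B3LYP-D3(BJ)/6-31G(d), 23.7 kcal/mol at M06-2X/6-311+G(d,p), 16.9 kcal/mol at PBE0-D3(BJ)/def2-TZVP and 22.1 kcal/mol at ωB97M-V/def2-TZVP. How far has each one moved from the level that made the geometry? With B3LYP-D3(BJ)/def2-SVP as the reference, B3LYP-D3(BJ)/6-31G(d)//B3LYP-D3(BJ)/def2-SVP moves the barrier, counted from the separated molecules, by no more than 0.3 kcal/mol, in electronic energy in the gas phase: the two values count as about the same. Then with B3LYP-D3(BJ)/def2-SVP as the reference, PBE0-D3(BJ)/def2-TZVP//B3LYP-D3(BJ)/def2-SVP gives a barrier, counted from the separated molecules, that is 5.4 kcal/mol higher, in electronic energy in the gas phase. And with B3LYP-D3(BJ)/def2-SVP as the reference, M06-2X/6-311+G(d,p)//B3LYP-D3(BJ)/def2-SVP gives a barrier, counted from the separated molecules, that is 12.2 kcal/mol higher, in electronic energy in the gas phase.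

What happens once a continuum surrounds the molecules? Two media remain to be checked, each in two models. The barrier, counted from the separated molecules, falls by 3.7 kcal/mol on the way from the gas phase into a conductor-like polarizable continuum model of acetonitrile, at B3LYP-D3(BJ)/def2-SVP, in electronic energy, while the barrier, counted from the separated molecules, falls by 2.4 kcal/mol on the way from the gas phase into the SMD (solvation model based on density) continuum model of acetonitrile, at B3LYP-D3(BJ)/def2-SVP, in electronic energy. The barrier, counted from the separated molecules, falls by 2.0 kcal/mol on the way from the gas phase into a conductor-like polarizable continuum model of toluene, at B3LYP-D3(BJ)/def2-SVP, in electronic energy, while the barrier, counted from the separated molecules, falls by 1.4 kcal/mol on the way from the gas phase into the SMD (solvation model based on density) continuum model of toluene, at B3LYP-D3(BJ)/def2-SVP, in electronic energy.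

Where does the step lead? The path ends with a reaction energy of -28.4 kcal/mol between the minima at the two ends of the path, in electronic energy at ωB97M-V/def2-TZVP//B3LYP-D3(BJ)/def2-SVP in the gas phase. The geometry's own level has a reaction energy of -31.4 kcal/mol between the minima at the two ends of the path, in electronic energy at B3LYP-D3(BJ)/def2-SVP in the gas phase. The step also yields a reaction energy of -22.2 kcal/mol between the separate, relaxed molecules of the two sides, in electronic energy at ωB97M-V/def2-TZVP//B3LYP-D3(BJ)/def2-SVP in the gas phase. The blind forecast of -45.0 kcal/mol for the reaction energy in electronic energy between the separate, relaxed molecules of the two sides at ωB97M-V/def2-TZVP//B3LYP-D3(BJ)/def2-SVP in the gas phase lies 22.8 kcal/mol under the calculated value.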